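Seeing the amino acid `C[CH2:7][CH:4]([NH2:6])C(C)(C)[C:1](=[O:9])O` drawn next to the imine diol `[H]/[N:6]=[CH:4]/C(C)(C)[C:1](O)([OH:9])[CH2:7]C`, the forecaster thought of an ethyl group walking across the skeleton. The bonds that change can be read off the drawings. C4-C7 breaks and C7-C1 forms, which moves the methylene carbon of the ethyl group from the amine-bearing carbon to the acid carbon. N6-H6 breaks and O9-H6 forms, which carries the proton from nitrogen to the carbonyl oxygen. C4 and C1 are not joined to each other; the carbon with the two methyl groups lies between them.

The forecaster reasoned that the carbon shift would be the costly part of the step. It pictured C7 as it would cross over the dimethyl carbon on its way to the acid carbon. The forecaster argued that an alkyl group should migrate poorly next to a hydrogen, since the moving carbon would have to keep partial bonds to two centres at once. It reasoned that the acid carbon would have to go from trigonal to tetrahedral on the way. The forecaster thought that the nitrogen lone pair would help C7 to leave, and that the proton arriving on O9 would soften the charge at the acid group. Even with this help, a neutral and uncatalysed shift of this kind was expected to come at a very steep price. The forecaster judged the product to be less stable than the amino acid, so it expected a late transition state. The new carbon-carbon bond should then already be fairly short, and the proton should be well on its way to O9.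

Now to the optimised saddle point, where the reacting atoms form a ring of six. The first distance to ask about is that of the incoming ethyl carbon to the acid carbon, and the structure has a C7-C1 distance of 2.07 Å at the transition state. On this contact, the forecast of 2.05 Å for C7-C1 is 0.02 Å shorter than the calculated value and counts as a hit. The bond being given up is stretched from a C4-C7 distance of 1.55 Å at the reactant end of the path to a C4-C7 distance of 2.45 Å at the transition state. The proton comes next. It starts with an N6-H6 distance of 1.02 Å at the reactant end of the path, and the saddle point shows an N6-H6 distance of 1.08 Å at the transition state. The forecast of 1.30 Å for N6-H6 is 0.22 Å longer than the calculated value. Its target oxygen is met with an O9-H6 distance of 1.59 Å.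

How far along is each bond? For the counting, the bond orders are of Wiberg's kind, in the IAO basis and the charges are IAO charges, at B3LYP-D3(BJ)/def2-SVP. On the carbon side, C4-C7 stands at 78% of its change in bond order at the transition state, and C7-C1 stands at 50% of its change in bond order. For the proton, N6-H6 stands at 24% of its change in bond order, and O9-H6 stands at 20% of its change in bond order. Over the whole set, the four forming and breaking bonds have made 43% of their change in bond order on average. As for where the saddle point lies on the path, the blind forecast that the transition state would be late does not hold: this is a central transition state.

What remains is the price. For the energies, the level is ωB97M-V/def2-TZVP//B3LYP-D3(BJ)/def2-SVP in the gas phase and the energies are given in electronic energy, unless something else is named; a barrier is counted from the minimum at the reactant end of the path. The product end comes with a reaction energy in electronic energy between the minima at the two ends of the path at ωB97M-V/def2-TZVP//B3LYP-D3(BJ)/def2-SVP in the gas phase that comes to 17.4 kcal/mol. The climb to the saddle point comes out as a barrier of 76.6 kcal/mol in electronic energy above the minimum at the reactant end of the path at ωB97M-V/def2-TZVP//B3LYP-D3(BJ)/def2-SVP in the gas phase. Against that figure, the blind forecast of 78.0 kcal/mol for the barrier in electronic energy above the minimum at the reactant end of the path at ωB97M-V/def2-TZVP//B3LYP-D3(BJ)/def2-SVP in the gas phase lies 1.4 kcal/mol over the calculated value and counts as a hit.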